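`C/[C:3](C1CC1)=[S+:7]\[O-:1].c1coc([C:2]#[CH:9])n1`

Look at the board with me. Start with a ring of five atoms: C3, S7, O1, C9 and C2. Every bond that changes in this step lies in that ring. Here is the reaction as drawn: `C/[C:3](C1CC1)=[S+:7]\[O-:1].c1coc([C:2]#[CH:9])n1>>C[C@@:3]1(C2CC2)[S:7][O:1][CH:9]=[C:2]1c1ncco1`. The step drawn here, read from left to right, is a 1,3-dipolar cycloaddition of a sulfine (a thiocarbonyl oxide) to an alkyne.

What do you have on the left? One partner is `C/[C:3](=[S+:7]\[O-:1])C1CC1`: C3 carries a methyl group and a cyclopropyl group and is double-bonded to S7. S7 carries a formal positive charge and is joined to O1, which carries a formal negative charge. The other partner is `[CH:9]#[C:2]c1ncco1`, an alkyne: C2 carries the oxazole ring and C9 carries a hydrogen.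

And on the right? The five atoms form a closed ring. C3 is bonded to S7 and C2, O1 is bonded to S7 and C9, and C2 and C9 are joined by a double bond. The formal charges on S7 and O1 are gone from the drawing.

Now count the changes. Two bonds form: C3-C2 and O1-C9. C3-S7 drops to a single bond. The triple bond between C2 and C9 ends as a double bond.

That leaves you with three questions. Where on the path does the transition state lie? How high is it? Do the two new bonds change together or one after the other?

To follow the bonds you need two conventions. Charges are IAO charges and bond orders are Wiberg bond orders in the IAO basis. What follows is electronic energy at B3LYP-D3(BJ)/def2-SVP in the gas phase wherever nothing else is named, with each barrier counted from the complex of the two partners.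

Put your eye on the contacts C3-C2 and O1-C9, the two places where a new bond has to appear. At 1% of the stretch of the path in which the bonds change the electronic energy at B3LYP-D3(BJ)/def2-SVP in the gas phase is 8.4 kcal/mol above the complex of the two partners, with C3-C2 at 2.88 Å (bond order 0.03), O1-C9 at 2.31 Å (0.10).

Now go to the top of the climb. Where is it? The transition state lies at 33% of the stretch of the path in which the bonds change. What do the same two contacts look like at that spot? At 33% of the stretch of the path in which the bonds change the electronic energy at B3LYP-D3(BJ)/def2-SVP in the gas phase is 18.2 kcal/mol above the complex of the two partners, with C3-C2 at 2.59 Å (bond order 0.19), O1-C9 at 1.82 Å (0.48).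

How high is that climb? In the calculation it comes out as a barrier of 18.2 kcal/mol in electronic energy above the complex of the two partners at B3LYP-D3(BJ)/def2-SVP in the gas phase. Set beside it stands a barrier of 26.7 kcal/mol in electronic energy above the complex of the two partners at ωB97M-V/def2-TZVP//B3LYP-D3(BJ)/def2-SVP in the gas phase.

Which of the two new bonds has come further at this saddle point? O1-C9 is further along than C3-C2 at the transition state, and judged by how far the bond changes have come, the transition state is early.

Is the path broken into separate stages? The path has a single stage. And where does each new bond pass the midpoint of its change? O1-C9 reaches half of its change at 38% of the stretch of the path in which the bonds change, and C3-C2 reaches half of its change at 58% of that stretch.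

Now look once more at the two contacts, and at the energy beside them. At 75% of the stretch of the path in which the bonds change the electronic energy at B3LYP-D3(BJ)/def2-SVP in the gas phase is 9.9 kcal/mol below the complex of the two partners, with C3-C2 at 2.05 Å (bond order 0.69), O1-C9 at 1.39 Å (1.03). At 75% of that stretch the path is not yet at its end: the energy there lies 47.0 kcal/mol above the minimum at the product end of the path. The calculation gives a -56.9 kcal/mol reaction energy in electronic energy between the minima at the two ends of the path at B3LYP-D3(BJ)/def2-SVP in the gas phase. A basis as small as def2-SVP describes oxidised sulfur poorly. On the same geometries the more reliable ωB97M-V/def2-TZVP gives this step a reaction energy of -48.5 kcal/mol.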